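How high is the barrier of the step `[C@H](c1cccc2ccccc21)(C)NC(=O)c1cc(cc[c:5]1[CH:7]=[CH2:1])N.[N:8](C)([CH2:6])C>>c1cc2c(c([C@H](NC(=O)c3[c:5]([CH:7][CH2:1][CH2:6][N:8](C)C)ccc(N)c3)C)c1)cccc2`, and how long is C1-C6 at its transition state?

Seeing the structures, the forecaster reasoned that attack at the unsubstituted terminal carbon C1 would leave a benzylic radical on C7 that would spread into the ring through C5. It reasoned that the step should be clearly exothermic because a carbon-carbon sigma bond would replace a pi bond and the new radical would gain benzylic stabilisation. The forecaster concluded that the transition state should be early with a long forming bond.

The forecaster thought the attacking radical strongly nucleophilic, with the lone pair on N8 lowering its reactivity somewhat. It reasoned that such a radical would prefer an electron-poor alkene. It argued that the amino group para to C5 would push electron density into the ring and slightly disfavour polar assistance. It thought that the amide carbonyl ortho to the vinyl group would withdraw a little. The forecaster assumed that the unhindered terminal carbon C1 would cost little.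

The forecaster reasoned that the intrinsic barrier of the addition would be the base of the estimate. The forecaster argued that in the gas phase this large, polarisable substrate could hold the radical by dispersion and by contact with the amide hydrogen or the naphthyl ring. It expected part of that binding to be lost at the reactive geometry, and that loss should raise the barrier above the intrinsic value. For a stabilised radical it expected the forming bond C1-C6 to be slightly longer than in additions of more reactive radicals, but that reasoning is mistaken: by the Hammond postulate, stabilising the attacking radical tends to make the transition state later and the forming bond shorter.

The change drawn is an attack of a carbon radical on the methylene carbon of a vinyl arene.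

C1-C6 forms and C1-C7 becomes a single bond.

The neural network potential OrbMol v2 provided the energies and coordinates.

The measure is gas-phase electronic energy, from the partners' complex.

In the calculation, the step has a barrier of 7.0 kcal/mol. The blind forecast of 8.0 kcal/mol for the barrier lies 1.0 kcal/mol over the calculated value. The barrier starts from one arrangement and conformer of the partners, and a lower one is not ruled out.

The step as a whole comes with a reaction energy of -21.0 kcal/mol between the path's two minima.

Now the geometry. The vinyl bond shows a C1-C7 length of 1.33 Å at the path's start, C1-C7 at 1.36 Å at the saddle and C1-C7 at 1.49 Å at the path's product end. The bond from the vinyl group to the ring carries C7-C5 of length 1.48 Å at the reactant end of the path, C7-C5 at 1.46 Å in the transition state and C7-C5 at 1.41 Å at the product end of the path. On the amine side, the optimised structures have an N8-C6 separation of 1.37 Å in the path's first minimum, N8-C6 at 1.37 Å at the saddle and N8-C6 at 1.45 Å at the end of the path.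

The new bond has C1-C6 at 1.55 Å at the path's end and C1-C6 at 2.34 Å at the saddle. The guess of 2.32 Å for C1-C6 is 0.02 Å shorter than the calculated value. The potential mimics ωB97M-V/def2-TZVPD.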